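`C[Si](C)(C)/[C:2]([C:8](C)=[O:1])=[C:3](\C)[CH3:4]`

H4-O1 has to be made and H4-C4 has to be broken in this reaction: `C[Si](C)(C)/[C:2]([C:8](C)=[O:1])=[C:3](\C)[CH3:4]>>C[Si](C)(C)/[C:2](=[C:8](\C)[OH:1])[C:3](C)=[CH2:4]`. As drawn, from left to right, this step is a [1,5] sigmatropic shift of hydrogen from a methyl group, cis to the carbonyl group, to the oxygen of an enone or enal, giving a dienol. The reactant is a ketone, with the carbonyl carbon C8 double-bonded to O1 and carrying a methyl group. C8 is joined to C2, an alkene carbon that carries a trimethylsilyl group and is double-bonded to C3. C3 carries two methyl groups, and the carbon of one of them is C4, with H4 among its three hydrogens. H4 passes from C4 to O1, and O1 becomes the oxygen of a hydroxyl group on C8. C4-C3 rises to a double bond, and C4 becomes a methylene end. C3-C2 drops to a single bond. C2-C8 rises to a double bond. C8-O1 drops to a single bond. In the product, C3 carries one methyl group, and C8 carries a methyl group beside the hydroxyl group. As its zero a barrier has the reactant at its lowest located minimum; barriers are told in electronic energy, at B3LYP-D3(BJ)/def2-SVP; nothing was optimised in a solvent model: the gas-phase geometries are kept, and the energy in such a model is computed on them as they are. This step's barrier is 26.5 kcal/mol in the gas phase and 28.4 kcal/mol in a conductor-like polarizable continuum model of acetonitrile, and the shift is +1.9 kcal/mol. With 169 steps of this class counted, a median shift of +1.1 kcal/mol is found, and a span of +0.7 kcal/mol to +1.5 kcal/mol for eight of ten; this step belongs to those counted and lies above that span. Turning to a further step of this class, to get the barrier in the conductor-like model of acetonitrile, add 1.1 kcal/mol to the one in the gas phase, plus or minus 0.4 kcal/mol (so far does the span reach from its median); the margin tells how well the one medium's barrier can stand in for the other's, nothing on the continuum model's accuracy. Carried out on this step, the rule gives 26.5 kcal/mol plus 1.1 kcal/mol, that is 27.6 kcal/mol; the calculation in the conductor-like model of acetonitrile gives 28.4 kcal/mol, and that leaves 0.8 kcal/mol, outside the margin; with nothing added the gap would be 1.9 kcal/mol.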